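The diene `[CH2:4]=[CH:1][C:9](=[CH2:5])S(C)(=O)=O` carries a methylsulfonyl group on C9, the inner carbon that is joined to the methylene end C5 and to C1, and C1 is joined to the other methylene end, C4. The dienophile `[CH2:8]=[CH:7]C(N)=O` bears a primary amide group on C7, while C8 is an unsubstituted methylene end. In the labelled reaction `CS(=O)(=O)[C:9]([CH:1]=[CH2:4])=[CH2:5].NC(=O)[CH:7]=[CH2:8]>>CS(=O)(=O)[C:9]1=[CH:1][CH2:4][C@@H:7](C(N)=O)[CH2:8][CH2:5]1` the new bonds C4-C7 and C5-C8 form. C1-C9 rises to a double bond. C4-C1, C9-C5 and C7-C8 each drop to a single bond. The product is a cyclohexene in which the sulfonyl group stands on the ring alkene and C7 is a stereocentre. At the transition state the reacting atoms form a ring of six atoms, in the exo arrangement with the amide carbonyl group s-cis to the reacting C7-C8 double bond.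

The forecaster reasoned that both partners are electron-poor, so that the frontier orbitals would be badly paired. It thought that the sulfonyl group pulls down the filled orbital of the diene, and it thought that this widened gap should push the barrier above that of a hydrocarbon diene with an activated alkene. For the reaction energy the forecaster reasoned from the exchange of two pi bonds for two sigma bonds, which should release much energy. It thought that the new conjugation of the sulfonyl group with the ring alkene would help slightly, and that the conjugation given up in the diene and in the acrylamide would cost slightly.

A convention for the energies comes next: the level is ωB97M-V/def2-TZVP//B3LYP-D3(BJ)/def2-SVP in the gas phase and the energies are given in electronic energy, unless something else is named; a barrier is counted from the separated molecules. For this saddle point the calculation finds a barrier of 12.8 kcal/mol in electronic energy above the separated molecules at ωB97M-V/def2-TZVP//B3LYP-D3(BJ)/def2-SVP in the gas phase. The blind forecast of 23.5 kcal/mol for the barrier in electronic energy above the separated molecules at ωB97M-V/def2-TZVP//B3LYP-D3(BJ)/def2-SVP in the gas phase was 10.7 kcal/mol too high. The product side lies at a reaction energy of -51.4 kcal/mol in electronic energy between the separate, relaxed molecules of the two sides at ωB97M-V/def2-TZVP//B3LYP-D3(BJ)/def2-SVP in the gas phase. On the energy of reaction, the blind forecast of -39.0 kcal/mol for the reaction energy in electronic energy between the separate, relaxed molecules of the two sides at ωB97M-V/def2-TZVP//B3LYP-D3(BJ)/def2-SVP in the gas phase was 12.4 kcal/mol too high.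

The starting point of the count can also be the complex that the two partners form, and the same saddle point then stands for a barrier of 21.3 kcal/mol in electronic energy above the complex of the two partners at ωB97M-V/def2-TZVP//B3LYP-D3(BJ)/def2-SVP in the gas phase. With the geometry's own method, counted from the complex of the two partners the barrier in electronic energy at B3LYP-D3(BJ)/def2-SVP in the gas phase is 12.6 kcal/mol higher than counted from the separated molecules. Keep basis-set superposition in mind: with a double-zeta basis, partners that sit close use each other's basis functions, so the complex and the saddle point both come out a few kcal/mol too low relative to the separated molecules.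

The level of theory is the remaining variable, and the geometries stay as they are: the barrier in electronic energy above the separated molecules in the gas phase, always with the saddle point and the minima on both sides as optimised at B3LYP-D3(BJ)/def2-SVP, comes to 6.3 kcal/mol at B3LYP-D3(BJ)/def2-SVP, 4.3 kcal/mol at PBE0-D3(BJ)/def2-SVP, 10.2 kcal/mol at ωB97X-D/def2-SVP, 13.4 kcal/mol at ωB97X-D/def2-TZVP and 12.8 kcal/mol at ωB97M-V/def2-TZVP. Against the geometry's own level, going from B3LYP-D3(BJ)/def2-SVP to PBE0-D3(BJ)/def2-SVP//B3LYP-D3(BJ)/def2-SVP, in electronic energy in the gas phase, lowers the barrier, counted from the separated molecules, by 2.0 kcal/mol. With another functional in the same basis, going from B3LYP-D3(BJ)/def2-SVP to ωB97X-D/def2-SVP//B3LYP-D3(BJ)/def2-SVP, in electronic energy in the gas phase, raises the barrier, counted from the separated molecules, by 3.9 kcal/mol. With that functional in the triple-zeta basis, going from B3LYP-D3(BJ)/def2-SVP to ωB97X-D/def2-TZVP//B3LYP-D3(BJ)/def2-SVP, in electronic energy in the gas phase, raises the barrier, counted from the separated molecules, by 7.0 kcal/mol.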